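Let me start with what the forecaster could see and what it could not. It had the two structures, the list of bonds that change, the level of theory and the medium. It had no number from the calculation, and you are in the same position for the moment. Here is the step: `C[SiH:9](C)[O:3]/[CH:5]=[CH:6]\[CH:8]=[N:1]\c1ccccc1Cl>>C[SiH:9](C)[N:1](c1ccccc1Cl)/[CH:8]=[CH:6]\[CH:5]=[O:3]`.

As drawn, from left to right, this step is a 1,5-shift of a silyl group from oxygen to nitrogen.

Read the left side of the drawing. Si9 carries two methyl groups and a hydrogen, and it is bonded to O3. O3 is bonded to C5, C5 is double-bonded to C6, C6 is joined to C8, and C8 is double-bonded to N1, which carries the chlorophenyl ring. What has changed on the right? Si9 now stands on N1, so N1-Si9 forms and O3-Si9 breaks. C5-O3 rises to a double bond, and so does C8-C6. N1-C8 drops to a single bond, and so does C6-C5.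

What would you make of that? The forecaster pictured silicon bridging O3 and N1 through a cyclic transition state. It expected the silicon to be five-coordinate there. It reasoned that such a silicon would be well stabilised and that the ring would be relaxed. The forecaster reasoned that the chlorine beside the nitrogen would make N1 slightly less nucleophilic. The forecaster argued that this would push the transition state toward the product side and raise the barrier. It concluded that the transition state would be late, with the silicon-nitrogen bond nearly as developed as the silicon-oxygen bond. It guessed a barrier in electronic energy, and it guessed one distance each for N1-Si9 and O3-Si9 at the transition state.

Now you turn to the calculation. What follows is electronic energy at ωB97M-V/def2-TZVP on geometries from B3LYP-D3(BJ)/def2-SVP in the gas phase wherever nothing else is named, with each barrier counted from the minimum at the reactant end of the path.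

How high is the climb? The calculation gives a 5.0 kcal/mol barrier in electronic energy above the minimum at the reactant end of the path at ωB97M-V/def2-TZVP//B3LYP-D3(BJ)/def2-SVP in the gas phase. The blind forecast of 27.0 kcal/mol for the barrier in electronic energy above the minimum at the reactant end of the path at ωB97M-V/def2-TZVP//B3LYP-D3(BJ)/def2-SVP in the gas phase lies 22.0 kcal/mol over the calculated value.

What about the two ends of the path? Next comes a reaction energy of 2.0 kcal/mol in electronic energy between the minima at the two ends of the path at ωB97M-V/def2-TZVP//B3LYP-D3(BJ)/def2-SVP in the gas phase.

What does the saddle point itself look like? It has a single imaginary frequency of 104i cm-1.

Take the bond that breaks. The calculation has O3-Si9 measuring 1.72 Å at the reactant end of the path, and then O3-Si9 measuring 1.86 Å at the transition state. The forecast of 2.00 Å for O3-Si9 is 0.14 Å longer than the calculated value and counts as a hit.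

And the bond that forms? The optimised structure has N1-Si9 measuring 2.12 Å. The forecast of 2.02 Å for N1-Si9 is 0.10 Å shorter than the calculated value and counts as a hit. The path then ends with N1-Si9 measuring 1.84 Å at the product end of the path.

How does the motion divide between these two bonds? N1-Si9 makes up 77% of the stretching of the two forming and breaking bonds in the imaginary mode, and O3-Si9 makes up 23% of the stretching of the two forming and breaking bonds in the imaginary mode.

Next you look at the electrons. By bond order is meant the Wiberg bond order in the IAO basis, by charge the IAO charge, at B3LYP-D3(BJ)/def2-SVP.

Start on the atoms around the silicon. The computed values include O3 with a charge of -0.52 e at the reactant end of the path and Si9 with a charge of 1.15 e. For the same atoms the calculation then has O3 with a charge of -0.48 e at the transition state and Si9 with a charge of 1.08 e.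

What do the bonds say? Around the silicon you find N1-Si9 with a bond order of 0.42 and O3-Si9 with a bond order of 0.50. The chain shows C8-C6 with a bond order of 1.28 and C5-O3 with a bond order of 1.34. Beside them stand N1-C8 with a bond order of 1.58 and C6-C5 with a bond order of 1.48.

How far has each silicon bond come? N1-Si9 has covered 54% of the way to its product bond order, and O3-Si9 has covered 32% of the way to its product bond order. The two forming and breaking bonds have made 43% of their change in bond order on average. The calculation also has a synchronicity of 0.75 at the transition state.

And where on the path does that put the saddle point? The blind forecast that the transition state would be late does not hold: the saddle point is central.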